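`[H]/N=[CH:3]\[O:8][CH:9](CC)[C:7](N)=O`

C9 carries an ethyl group, one hydrogen, the ring-free ether oxygen O8 and the amide carbon C7, and across O8 sits C3, which carries a doubly bonded nitrogen: `[H]/N=[CH:3]\[O:8][CH:9](CC)[C:7](N)=O>>[H]/N=[CH:3]/[C:7](N)=O.CC[CH:9]=[O:8]`. What changes in this step is this: a carbon-carbon bond forms, a carbon-carbon bond breaks, a carbon-oxygen bond breaks and a carbon-oxygen single bond becomes a double bond; the class of this step holds steps that start from one molecule, taken from two public data sets and computed anew, that share one pattern of such changes with it. The sorting looks at the changing bonds and at which of them share an atom, at nothing beyond in the molecule; the members hold up to 10 non-hydrogen atoms.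

The one reactant is an open chain. C3 carries one hydrogen, a double bond to an imine nitrogen with its own hydrogen, and a single bond to O8. O8 links C3 to C9. C7 is the carbonyl carbon of a primary amide, with a doubly bonded oxygen and an amino group. The C9-C7 bond breaks and the O8-C3 bond breaks. The new C7-C3 bond forms, and the C9-O8 bond rises to a double bond. At the saddle point the reacting atoms C3, O8, C9 and C7 form a ring of four atoms. Two molecules come out of the step: an amide in which C3 now bears C7 in the place of O8, and propanal, an aldehyde in which C9 now bears a double bond to O8.

Barriers from the minimum at the reactant end of the path, in electronic energy, in the gas phase, on geometries optimised at B3LYP-D3(BJ)/def2-SVP. The barrier of this step: 84.0 kcal/mol at B3LYP/def2-SVP; 83.9 kcal/mol at B3LYP-D3(BJ)/def2-SVP; the move, -0.1 kcal/mol. Over 107 steps of the class, computed alike, that change has a median of -1.2 kcal/mol; its middle eight tenths run from -2.2 kcal/mol to -0.3 kcal/mol: this step lies over the upper end of that span. The barrier at B3LYP-D3(BJ)/def2-SVP of a next step computed alike is estimated by its barrier at B3LYP/def2-SVP with the class's median added, give or take 1.0 kcal/mol: eight of ten or more of the counted steps lay inside. Left as it stands, this step's 84.0 kcal/mol at B3LYP/def2-SVP lies 0.1 kcal/mol from its barrier at B3LYP-D3(BJ)/def2-SVP; the sum with the median, 82.8 kcal/mol, is 1.1 kcal/mol off, outside the allowance; for this one step adding the median widens the miss. This step belongs to the 107 steps counted.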